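The groups at the reacting atoms can be read from the drawing: `C[N+:8](=[CH2:4])[C-:1](C#N)[CH:2]=[O:7]>>C[N:8]1[CH2:4][O:7][CH:2]=[C:1]1C#N`. As drawn, from left to right, this step is a ring closure of an acyl azomethine ylide to a 4-oxazoline. In the ylide, N8 carries a methyl group and the formal positive charge, and it is doubly bonded to the methylene carbon C4. N8 is singly bonded to C1, which carries the formal negative charge and two substituents, a cyano group and a formyl group. That formyl group consists of C2, with its hydrogen, and the carbonyl oxygen O7. The new bond C4-O7 forms between the methylene end and the carbonyl oxygen. N8-C4 and C2-O7 each drop to a single bond, and C1-C2 rises to a double bond. The new five-membered ring carries no formal charge, and C4 now bears both nitrogen and oxygen. Geometries from B3LYP-D3(BJ)/def2-SVP; on them electronic energies in the gas phase, barriers from the reactant at its lowest located minimum. At B3LYP-D3(BJ)/def2-SVP this step's barrier is 11.1 kcal/mol, at B3LYP-D3(BJ)/def2-TZVP 10.6 kcal/mol: a move by -0.5 kcal/mol. In its class the 55 steps computed alike have a median move of -0.4 kcal/mol; eight of ten moves range from -1.2 kcal/mol to +0.2 kcal/mol: this step lies inside that span. At -0.4 kcal/mol the class's median move adds little, so the allowance matters most; for a next step computed alike, put the B3LYP-D3(BJ)/def2-TZVP barrier at the B3LYP-D3(BJ)/def2-SVP barrier plus the class's median, allowance 0.8 kcal/mol: eight of ten or more of the counted steps lay inside. The bare distance between this step's two barriers is 0.5 kcal/mol; once the median is added the distance is 0.1 kcal/mol (the sum: 10.7 kcal/mol): within the allowance. This step is itself among the 55 steps counted.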